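In the nitrile oxide `CC(=O)[C:5]#[N+:4][O-:3]` an acetyl group sits on C5, which is joined through N4 to the formally negative O3. In the alkyne `CN(C)C(=O)[C:7]#[CH:8]` the dimethylamide group sits on C7, and C8 carries only a hydrogen. The product `CC(=O)[c:5]1[n:4][o:3][cH:8][c:7]1C(=O)N(C)C` is a ring of five atoms as drawn, with the acetyl and the dimethylamide group on neighbouring ring carbons. Two bonds form in the step, C5-C7 and O3-C8.

The forecaster reasoned that both carbonyl groups withdraw electrons, so that the orbital match of the two partners would be mediocre. It reasoned further that the nitrogen of the amide would weaken the activation of the alkyne. Joining C5 to the substituted alkyne carbon was expected to add a cost by bringing the two groups side by side. The barrier should therefore lie somewhat above that of an unsubstituted pair. For the reaction energy the forecaster argued that two pi bonds would be traded for two sigma bonds and a stabilised heterocycle, which should release much energy. It thought that conjugation in the reactants would take away only a small part of this.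

A convention comes before any value: unless something else is named, an energy here is an electronic energy at ωB97M-V/def2-TZVP on geometries from B3LYP-D3(BJ)/def2-SVP in the gas phase, and a barrier is counted from the separated molecules. For the climb to the saddle point, where the reacting atoms form a ring of five, the calculation finds a 9.3 kcal/mol barrier in electronic energy above the separated molecules at ωB97M-V/def2-TZVP//B3LYP-D3(BJ)/def2-SVP in the gas phase. The blind forecast of 14.0 kcal/mol for the barrier in electronic energy above the separated molecules at ωB97M-V/def2-TZVP//B3LYP-D3(BJ)/def2-SVP in the gas phase came out 4.7 kcal/mol too high. Across the whole step the result is a reaction energy of -88.2 kcal/mol in electronic energy between the separate, relaxed molecules of the two sides at ωB97M-V/def2-TZVP//B3LYP-D3(BJ)/def2-SVP in the gas phase. On that quantity, the blind forecast of -60.0 kcal/mol for the reaction energy in electronic energy between the separate, relaxed molecules of the two sides at ωB97M-V/def2-TZVP//B3LYP-D3(BJ)/def2-SVP in the gas phase came out 28.2 kcal/mol too high.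

The same saddle point can be quoted in other kinds of energy. With the vibrational ground state included, going from electronic energy to electronic energy with zero-point energy at B3LYP-D3(BJ)/def2-SVP in the gas phase moves the barrier, counted from the separated molecules, by 0.6 kcal/mol, which counts as about the same. For the thermal step that comes next, going from electronic energy to enthalpy at B3LYP-D3(BJ)/def2-SVP in the gas phase moves the barrier, counted from the separated molecules, by 0.2 kcal/mol, which counts as about the same. The free energy is another matter: going from electronic energy to free energy (harmonic, 1 atm) at B3LYP-D3(BJ)/def2-SVP in the gas phase raises the barrier, counted from the separated molecules, by 13.3 kcal/mol. The computed value is a 22.7 kcal/mol barrier in free energy (harmonic, 1 atm) above the separated molecules at ωB97M-V/def2-TZVP//B3LYP-D3(BJ)/def2-SVP in the gas phase. With the low modes treated differently it becomes a 23.5 kcal/mol barrier in free energy (low modes after Grimme, 1 atm) above the separated molecules at ωB97M-V/def2-TZVP//B3LYP-D3(BJ)/def2-SVP in the gas phase. The standard state of a free energy for dissolved species is a fixed concentration of each species in place of a fixed pressure of gas. Referred to that concentration, the harmonic result is a 20.8 kcal/mol barrier in free energy (harmonic, 1 M) above the separated molecules at ωB97M-V/def2-TZVP//B3LYP-D3(BJ)/def2-SVP in the gas phase.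

The remaining choice is the starting point of the count. The two partners form a complex on their way to the saddle point, and from it the optimised structures give an 18.5 kcal/mol barrier in electronic energy above the complex of the two partners at ωB97M-V/def2-TZVP//B3LYP-D3(BJ)/def2-SVP in the gas phase. In free energy from this same zero stands an 18.7 kcal/mol barrier in free energy (harmonic, 1 atm) above the complex of the two partners at ωB97M-V/def2-TZVP//B3LYP-D3(BJ)/def2-SVP in the gas phase. As to the distance between the two zeros, counted from the complex of the two partners the barrier in electronic energy at B3LYP-D3(BJ)/def2-SVP in the gas phase is 12.3 kcal/mol higher than counted from the separated molecules. Keep basis-set superposition in mind: with a double-zeta basis, partners that sit close use each other's basis functions, so the complex and the saddle point both come out a few kcal/mol too low relative to the separated molecules.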